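Reading the drawing, `CCC[C:6]#[N+:1][CH-:3][C:4](C)=[C:8](C)[CH3:10]>>CCC/[CH:6]=[N:1]/[CH:3]=[C:4](/C)[C:8](C)=[CH2:10]`, I see a propyl group on C6, and C6 is triple-bonded to N1. N1 bears the formal positive charge and is joined to C3, which bears one hydrogen and the formal negative charge. C3 is joined to C4, which bears a methyl group and a double bond to C8. C8 bears two methyl groups, and one of them, C10, holds the hydrogen H10 that moves.

As drawn, from left to right, this step is a [1,6] shift of hydrogen from a methyl group, cis to the dipole on the far carbon of the vinyl group, to the nitrile carbon of a C-vinyl nitrile ylide, giving a 2-azatriene.

So H10-C6 forms and H10-C10 breaks. In the product, C10 is a methylene end: C10-C8 rises to a double bond, C4-C3 rises to a double bond, C8-C4 drops to a single bond, and C6-N1 drops to a double bond. The formal charges are gone, and the propyl group and the methyl groups on C4 and C8 stay where they were.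

As a chemist at the drawing board, I have a few plain questions. How long are the two bonds to H10 at the saddle point? Has one of them come further than the other? What happens along the chain between the two ends? What charge does H10 carry on its way across? How high is the climb, and where does the step end?

The optimised structure has lengths of 1.43 Å for H10-C6 and 1.30 Å for H10-C10 at the transition state. For scale, the path starts with H10-C10 measuring 1.11 Å at the reactant end of the path and ends with H10-C6 measuring 1.11 Å at the product end of the path.

Judging progress takes a scale: by bond order is meant the Wiberg bond order in the IAO basis, by charge the IAO charge, at B3LYP-D3(BJ)/def2-SVP. On that scale, H10-C6 has covered 41% of the way to its product bond order at the transition state, and H10-C10 has covered 43% of the way to its product bond order. At the transition state, H10-C10 and H10-C6 are about equally far along. The transition state is central, and the path has a single stage.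

Along the chain, the saddle point shows a bond order of 1.25 for C10-C8 at the transition state, a bond order of 1.29 for C4-C3 and a bond order of 1.48 for C8-C4.

Now the moving hydrogen itself. The calculation finds a charge of 0.13 e on H10 at the reactant end of the path and a charge of 0.12 e on H10 at the transition state.

That leaves the energy. The setting, unless another is named: free energy (low modes after Grimme, 1 M), ωB97M-V/def2-TZVP//B3LYP-D3(BJ)/def2-SVP, the gas phase, with a barrier measured from the reactant at its lowest located minimum.

For the climb, the calculation gives a 12.8 kcal/mol barrier above the reactant at its lowest located minimum, in free energy (low modes after Grimme, 1 M) at ωB97M-V/def2-TZVP//B3LYP-D3(BJ)/def2-SVP in the gas phase.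

The step closes with a -25.2 kcal/mol reaction energy between the reactant and the product, each at its lowest located minimum, in free energy (low modes after Grimme, 1 M) at ωB97M-V/def2-TZVP//B3LYP-D3(BJ)/def2-SVP in the gas phase.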